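The reaction as drawn is `CO[C@H:2]1[CH:8]=[C:9](Cc2ccccc2)[C:7]1=O>>CO/[CH:2]=[CH:8]/[C:9](Cc1ccccc1)=[C:7]=O`, and its groups can be read off at once: a methoxy group on C2, a benzyl group on C9 and a carbonyl oxygen on C7. As drawn, from left to right, this step is an electrocyclic ring opening of a cyclobutenone to a vinylketene.

The reactant `CO[C@H:2]1[CH:8]=[C:9](Cc2ccccc2)[C:7]1=O` has a ring of four carbon atoms, C2, C8, C9 and C7. This ring holds one carbon-carbon double bond, C9-C8, and one carbonyl carbon, C7, which is bonded to both C2 and C9. C2 is the one saturated ring atom: it carries the methoxy oxygen and one hydrogen, and it is a stereocentre as drawn. C8 carries one hydrogen and no other group. C9 carries the methylene carbon of the benzyl group. C2 and C9 are the two ring atoms with a carbon or oxygen substituent other than the carbonyl oxygen, and C8 and C7 each stand between them, on opposite sides of the ring. The methoxy group therefore sits on one end of the bond that breaks, and the carbonyl carbon forms the other end.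

C7-C2 breaks, and no new bond forms between separate atoms. C8-C2 rises to a double bond, C9-C8 drops to a single bond, and C7-C9 rises to a double bond. The product `CO/[CH:2]=[CH:8]/[C:9](=[C:7]=O)Cc1ccccc1` is an open chain. In it, C2 bears the methoxy group and one hydrogen, with the methoxy group and C9 drawn trans across C8-C2, and the stereocentre is gone. C9 bears the benzyl group, and C7 bears the oxygen as its second double-bonded partner.

Gas phase, electronic energies, barriers from the reactant at its lowest located minimum; the geometries come from B3LYP-D3(BJ)/def2-SVP. At M06-2X/def2-TZVP this step's barrier is 26.4 kcal/mol, at ωB97M-V/def2-TZVP 27.3 kcal/mol: a move by +0.9 kcal/mol. Over 578 steps of the class, computed alike, that change has a median of +0.8 kcal/mol; its middle eight tenths run from +0.4 kcal/mol to +1.2 kcal/mol: this step lies inside that span. A next step of this class computed alike: its barrier at M06-2X/def2-TZVP plus the class's median, give or take 0.4 kcal/mol, is what to expect at ωB97M-V/def2-TZVP: it held in eight of ten or more of these steps. For this step the sum is 27.2 kcal/mol and the barrier at ωB97M-V/def2-TZVP 27.3 kcal/mol: 0.1 kcal/mol apart, within the allowance.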